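Let us start with what the forecaster could see, and what it could see nothing of. It had the drawn structures, the list of bonds that change, and the questions to be answered. It had no energy, no length and no geometry from any calculation.

So look at the structures yourself. The reactant is `[H]/N=[CH:3]\[CH2:4][CH:5]([OH:9])[OH:6]`. C3 is the imine carbon and carries H3. C4 is the methylene carbon next to it. C5 carries H5 and the two hydroxyl oxygens O9 and O6. What comes out? Three fragments: `[H]/[O+:9]=[C-:5]\[OH:6]`, `N=[C:3]=[CH2:4]` and `[H][H]`. Reading one side against the other, C5-H5 breaks, C3-H3 breaks and C5-C4 breaks, while H5-H3 forms. C4-C3 rises to a double bond, and so does C5-O9 as drawn. The atoms H5, C5, C4, C3 and H3 close a ring of five atoms at the transition state.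

How did the forecaster argue from there? The forecaster reasoned that three bonds are given up for a single new one. It reasoned that the fragment left from C5 is a carbene-like species of low intrinsic stability. The forecaster concluded that the transition state should therefore look like the products, which is a late position. On the barrier, the forecaster thought the two hydroxyl groups would help C5 by donating into its emerging empty orbital, and it thought the imine nitrogen would take up the developing double bond at C3. The forecaster argued that these helps could not pay for two carbon-hydrogen bonds and one carbon-carbon bond given up in one step, so it expected a climb beyond ordinary thermal reach. On the lengths, the forecaster argued that at such a saddle point H5-H3 should be close to its final value. It expected C3-H3 to be clearly stretched away from the imine carbon.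

Now to the calculation, geometry before energy. The saddle point shows lengths of 0.87 Å for H5-H3 and 1.66 Å for C5-H5 and 1.94 Å for C3-H3 and 2.08 Å for C5-C4 at the transition state. Where did these bonds begin? The calculation gives C5-H5 at 1.10 Å at the reactant end of the path, C3-H3 at 1.11 Å and C5-C4 at 1.54 Å. And where does the new bond end up? The calculation gives H5-H3 at 0.76 Å at the product end of the path. Of the two carbon-hydrogen bonds, C3-H3 at the transition state, 1.94 Å, is longer than C5-H5, 1.66 Å.

Lengths are one measure; how much bonding is left is another. A word on definitions: charges are IAO charges and bond orders are Wiberg bond orders in the IAO basis, at B3LYP-D3(BJ)/def2-SVP. The calculation gives H5-H3 with a bond order of 0.69 at the transition state and C5-C4 with a bond order of 0.42. For the two bonds to hydrogen, the bond order of C3-H3 at the transition state, 0.16, is smaller than that of C5-H5, 0.25. How far along is the whole set? On average the four forming and breaking bonds stand at 70% of their change in bond order at the transition state. As for the course of the change, along the path the bonds change in one stage. What actually moves at the top? The saddle point has a single imaginary frequency of 835i cm-1, and in that motion C3-H3 makes up 54% of the stretching of the four forming and breaking bonds in the imaginary mode, while C5-H5 makes up 33% of the stretching of the four forming and breaking bonds in the imaginary mode.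

Only now do you need the energies, and first their convention: what follows is electronic energy at ωB97M-V/def2-TZVP on geometries from B3LYP-D3(BJ)/def2-SVP in the gas phase wherever nothing else is named, with each barrier counted from the minimum at the reactant end of the path. The calculation gives a reaction energy of 76.1 kcal/mol in electronic energy between the minima at the two ends of the path at ωB97M-V/def2-TZVP//B3LYP-D3(BJ)/def2-SVP in the gas phase. For the climb itself the calculation gives a barrier of 123.2 kcal/mol in electronic energy above the minimum at the reactant end of the path at ωB97M-V/def2-TZVP//B3LYP-D3(BJ)/def2-SVP in the gas phase.

With that in hand you can go through the guesses one at a time. On the position of the saddle point: the blind forecast that the transition state would be late holds: the saddle point is late. On the new bond between the two hydrogens: the blind forecast of 0.95 Å for H5-H3 at the transition state came out 0.08 Å too long, which counts as a hit. On the bond from the imine carbon to its hydrogen: the forecast of 1.55 Å for C3-H3 came out 0.39 Å too short. On the height of the climb: the blind forecast of 90.0 kcal/mol for the barrier in electronic energy above the minimum at the reactant end of the path at ωB97M-V/def2-TZVP//B3LYP-D3(BJ)/def2-SVP in the gas phase came out 33.2 kcal/mol too low.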